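Two groups flank the reacting atoms in `c1cc(/[CH:6]=[CH:9]/[CH2:7][O:2][C:3]#[N:4])ccn1>>c1cc([C@H:6]([N:4]=[C:3]=[O:2])[CH:9]=[CH2:7])ccn1`: a pyridine ring, joined through its carbon opposite the ring nitrogen, sits on C6, and the cyanate group sits on C7 through O2.

The step drawn here, read from left to right, is a [3,3]-sigmatropic rearrangement of an allylic cyanate or thiocyanate to an isocyanate or isothiocyanate.

In the reactant `[N:4]#[C:3][O:2][CH2:7]/[CH:9]=[CH:6]/c1ccncc1`, C6 carries the pyridine ring and one hydrogen and is joined by a double bond to C9, which carries one hydrogen. C9 is singly bonded to C7, a methylene carbon. C7 holds O2, O2 is singly bonded to C3, and C3 is triply bonded to N4. N4 is the terminal atom of the cyanate group and has C3 as its one neighbour. The six atoms C6, C9, C7, O2, C3 and N4 thus make an open chain with C6 and N4 at its two ends.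

The step joins those two ends: the N4-C6 bond forms, and the O2-C7 bond breaks. One bond is made and one is lost, and the four remaining changes lie along the chain. C3-O2 rises to a double bond, and C7-C9 rises to a double bond. C9-C6 drops to a single bond, and N4-C3 goes from a triple bond to a double bond. At the saddle point, the reacting atoms form a ring of six atoms.

What is new in the product `[CH2:7]=[CH:9][C@@H:6]([N:4]=[C:3]=[O:2])c1ccncc1` is a stereocentre at C6, drawn with one configuration, which bears hydrogen, the pyridine ring, N4 of an isocyanate group and a vinyl group whose terminal methylene is C7.

In this class one molecule passes through the saddle point; level, geometries and harmonic frequencies: B3LYP-D3(BJ)/def2-SVP, gas phase; both barriers count from the reactant at its lowest located minimum. The energy that vibrations keep at absolute zero, the zero-point energy, differs between starting point and saddle point: that difference is added. This reaction's barrier: 14.1 kcal/mol in electronic energy, 12.7 kcal/mol with zero-point energy; the correction is -1.4 kcal/mol. 168 reactions of the class are counted: their median correction is -0.9 kcal/mol, and four of five run from -1.4 kcal/mol to -0.6 kcal/mol. Taking 0.9 kcal/mol off the electronic barrier of each of these reactions gave the one with zero-point energy to within 0.5 kcal/mol in at least four cases in five: the margin to keep. Here: 14.1 kcal/mol less 0.9 kcal/mol leaves 13.2 kcal/mol, against 12.7 kcal/mol computed: 0.5 kcal/mol apart, inside the margin.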